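The difluoromethyl member: `C[SiH:9](C)[O:1]/[C:3](C(F)(F)F)=[CH:6]\[C:7](C(F)F)=[O:8]>>C[SiH:9](C)[O:8]/[C:7](C(F)F)=[CH:6]\[C:3](C(F)(F)F)=[O:1]`

The cyclopropyl member: `C[SiH:9](C)[O:1]/[C:3](C(F)(F)F)=[CH:6]\[C:7](C1CC1)=[O:8]>>C[SiH:9](C)[O:8]/[C:7](C1CC1)=[CH:6]\[C:3](C(F)(F)F)=[O:1]`

Each of the two reactions drawn here, read from left to right, is a 1,5-shift of a silyl group between the two oxygens of a silyl enol ether of a 1,3-dicarbonyl compound.

Same in both members: a dimethylsilyl group, with one hydrogen on its silicon Si9, sits on O1, and O1 sits on C3. C3 also carries a trifluoromethyl group and is double-bonded to C6, a carbon with one hydrogen. C6 is joined by a single bond to C7, the carbon of a ketone whose oxygen is O8. Reading along the chain gives O1, C3, C6, C7, O8, with Si9 on the O1 end.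

The bond changes as drawn are shared too. O8-Si9 forms and O1-Si9 breaks. Along the chain, the drawn single and double bonds trade places: C3-O1 rises to a double bond, C7-C6 rises to a double bond, O8-C7 drops to a single bond, and C6-C3 drops to a single bond.

The one group that differs sits on C7: a difluoromethyl group in the difluoromethyl member, a cyclopropyl group in the cyclopropyl member. C7 neither gains nor loses a bonded partner, and it is directly bonded to O8, so the changed group stands next to a reacting atom.

Each product has the dimethylsilyl group on O8. C7 is now an enol ether carbon that still carries the changed group, and C3 is the carbonyl carbon of a trifluoromethyl ketone, with O1 as its oxygen.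

A barrier means, for both members, the height above the reactant at its lowest located minimum; no structure is optimised anew for either level: the geometries are those of B3LYP-D3(BJ)/def2-SVP; every barrier below is an electronic energy in the gas phase; no lower barrier is named where the two lie within 1.0 kcal/mol.

The difluoromethyl member comes to a barrier of 11.0 kcal/mol at B3LYP-D3(BJ)/def2-SVP, the cyclopropyl member to one of 8.7 kcal/mol; the gap is 2.3 kcal/mol, and the lower barrier is the cyclopropyl member's.

At ωB97M-V/def2-TZVP the barrier is 11.7 kcal/mol for the difluoromethyl member and 8.9 kcal/mol for the cyclopropyl member; the cyclopropyl member's is the lower by 2.8 kcal/mol.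

The barriers move by +0.7 kcal/mol for the difluoromethyl member and by +0.2 kcal/mol for the cyclopropyl member between B3LYP-D3(BJ)/def2-SVP and ωB97M-V/def2-TZVP: the gap (the cyclopropyl member's barrier less the difluoromethyl member's) goes from -2.3 kcal/mol to -2.8 kcal/mol and so moves by 0.5 kcal/mol.

Over 42 counted pairs, made of 51 reactions of this class, the median size of a barrier's move is 0.3 kcal/mol, that of a gap's move 0.3 kcal/mol; 0.5 kcal/mol or less holds for eight of ten gaps; of the 16 pairs whose gap is called at B3LYP-D3(BJ)/def2-SVP, the order is kept at ωB97M-V/def2-TZVP by 14, turned round by none and too close to call for 2; the count holds this pair too.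

When a further pair of the class is taken up, the gap at ωB97M-V/def2-TZVP is estimated as the gap at B3LYP-D3(BJ)/def2-SVP, plus or minus 0.5 kcal/mol in eight cases of ten; the barriers themselves move no further in this class: 0.3 kcal/mol in the median against 0.3 kcal/mol; the 0.5 kcal/mol comes from the spread of the gaps' moves and holds nothing of the error of either level.

For this pair the gap's move is 0.5 kcal/mol: within the 0.5 kcal/mol of eight in ten; and the order stands: the lower barrier is the cyclopropyl member's at B3LYP-D3(BJ)/def2-SVP and at ωB97M-V/def2-TZVP.

How often such an estimate holds was counted on some computed cases of the class; for further cases it may hold less often.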